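In `C[C:5](C)=[N+:2]=[N-:6]` two methyl groups sit on C5, the neighbour of N2, which bears the positive formal charge, while N6 at the end of the chain bears the negative one. In `CCC[C:3]#[N:9]` a propyl group sits on C3, and N9 stands at the end of the triple bond. The step joins the two molecules: `C[C:5](C)=[N+:2]=[N-:6].CCC[C:3]#[N:9]>>CCC[C:3]1=[N:9][N:6]=[N:2][C:5]1(C)C`. The step drawn here, read from left to right, is a 1,3-dipolar cycloaddition of a diazo compound to a cyano group. C5-C3 forms, N6-N9 forms, and a five-membered ring of C3, N9, N6, N2 and C5 closes in the product. C5 keeps both methyl groups, C3 keeps the propyl group, C5-N2 drops to a single bond, and C3-N9 drops to a double bond. The saddle point and the minima on both sides were optimised at B3LYP-D3(BJ)/def2-SVP, and every other level named here is a single point on those geometries.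

What barrier belongs to this saddle point, what reaction energy belongs to the step, and how far do the numbers differ from level to level? Throughout, energies are given in electronic energy at B3LYP-D3(BJ)/def2-SVP in the gas phase and a barrier is counted from the separated molecules, unless something else is named. The calculation gives a barrier of 16.3 kcal/mol above the separated molecules, in electronic energy at B3LYP-D3(BJ)/def2-SVP in the gas phase. For the two sides of the step it gives a reaction energy of -13.5 kcal/mol between the separate, relaxed molecules of the two sides, in electronic energy at B3LYP-D3(BJ)/def2-SVP in the gas phase.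

The single points begin with a second functional on the same small basis set, which yields a barrier of 15.6 kcal/mol above the separated molecules, in electronic energy at PBE0-D3(BJ)/def2-SVP//B3LYP-D3(BJ)/def2-SVP in the gas phase. The two sides then stand at a reaction energy of -21.5 kcal/mol between the separate, relaxed molecules of the two sides, in electronic energy at PBE0-D3(BJ)/def2-SVP//B3LYP-D3(BJ)/def2-SVP in the gas phase. Set against B3LYP-D3(BJ)/def2-SVP, PBE0-D3(BJ)/def2-SVP//B3LYP-D3(BJ)/def2-SVP moves the barrier, counted from the separated molecules, by 0.7 kcal/mol: the two values count as about the same; both barriers are in electronic energy in the gas phase.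

A third functional comes next, with two basis sets in turn. The first of them yields a barrier of 19.0 kcal/mol above the separated molecules, in electronic energy at ωB97X-D/6-311+G(d,p)//B3LYP-D3(BJ)/def2-SVP in the gas phase. Its value for the two sides is a reaction energy of -17.7 kcal/mol between the separate, relaxed molecules of the two sides, in electronic energy at ωB97X-D/6-311+G(d,p)//B3LYP-D3(BJ)/def2-SVP in the gas phase. Set against B3LYP-D3(BJ)/def2-SVP, ωB97X-D/6-311+G(d,p)//B3LYP-D3(BJ)/def2-SVP raises the barrier, counted from the separated molecules, by 2.7 kcal/mol; both barriers are in electronic energy in the gas phase.

The second basis set yields a barrier of 21.0 kcal/mol above the separated molecules, in electronic energy at ωB97X-D/def2-TZVP//B3LYP-D3(BJ)/def2-SVP in the gas phase. The two sides stand at a reaction energy of -16.0 kcal/mol between the separate, relaxed molecules of the two sides, in electronic energy at ωB97X-D/def2-TZVP//B3LYP-D3(BJ)/def2-SVP in the gas phase. Set against B3LYP-D3(BJ)/def2-SVP, ωB97X-D/def2-TZVP//B3LYP-D3(BJ)/def2-SVP raises the barrier, counted from the separated molecules, by 4.7 kcal/mol; both barriers are in electronic energy in the gas phase.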